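Two bonds carry this step, `C[C:1](=O)[C@:4]1(C)[CH:8]=[CH:7][C:5](OC(F)(F)F)=[CH:3]1>>C[C:1](=O)[C@H:8]1[C:4](C)=[CH:3][C:5](OC(F)(F)F)=[CH:7]1`: C1-C8 forms and C1-C4 breaks. C1 is the carbonyl carbon of the acetyl group. In the reactant it sits on C4, a ring carbon that also bears a methyl group; in the product it sits on C8, the ring neighbour of C4. C8 keeps its hydrogen. The ring has five atoms, and the trifluoromethoxy group stays on C5. C4 is a stereocentre in the reactant, and in the product that role passes to C8. The ring double bonds have to shift as well: C4-C3 rises to a double bond, C7-C5 rises to a double bond, C8-C7 drops to a single bond and C5-C3 drops to a single bond.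

As drawn, from left to right, this step is a [1,5]-sigmatropic shift of an acyl group around a cyclopentadiene ring.

Anyone planning around this ring has a few plain questions. How high is the barrier for the acetyl group to get from C4 to C8? Does the product lie below the reactant or above it? A barrier in a paper always comes from some level of theory, and that raises a third question: how far does the number differ from one level to the next?

The saddle point and the minima on both sides were optimised at B3LYP-D3(BJ)/def2-SVP, and each other level here is a single point on those geometries. The setting, unless another is named: electronic energy, B3LYP-D3(BJ)/def2-SVP, the gas phase, with a barrier measured from the reactant at its lowest located minimum. For the step from C4 to C8 the calculation finds a barrier that comes to 19.0 kcal/mol in electronic energy above the reactant at its lowest located minimum at B3LYP-D3(BJ)/def2-SVP in the gas phase. The step as a whole shows a -3.2 kcal/mol reaction energy in electronic energy between the reactant and the product, each at its lowest located minimum at B3LYP-D3(BJ)/def2-SVP in the gas phase.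

The single points come next, with M06-2X/6-31G(d), then M06-2X/6-311+G(d,p), then ωB97M-V/def2-TZVP.

The opening level of these three brings a barrier that comes to 20.0 kcal/mol in electronic energy above the reactant at its lowest located minimum at M06-2X/6-31G(d)//B3LYP-D3(BJ)/def2-SVP in the gas phase. For the step as a whole it has a -2.6 kcal/mol reaction energy in electronic energy between the reactant and the product, each at its lowest located minimum at M06-2X/6-31G(d)//B3LYP-D3(BJ)/def2-SVP in the gas phase. As for the shift, with B3LYP-D3(BJ)/def2-SVP as the reference, M06-2X/6-31G(d)//B3LYP-D3(BJ)/def2-SVP moves the barrier, counted from the reactant at its lowest located minimum, by no more than 1.0 kcal/mol, in electronic energy in the gas phase: the two values count as about the same.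

The second basis set brings a barrier that comes to 20.6 kcal/mol in electronic energy above the reactant at its lowest located minimum at M06-2X/6-311+G(d,p)//B3LYP-D3(BJ)/def2-SVP in the gas phase. The step as a whole now stands at a -2.4 kcal/mol reaction energy in electronic energy between the reactant and the product, each at its lowest located minimum at M06-2X/6-311+G(d,p)//B3LYP-D3(BJ)/def2-SVP in the gas phase. What is the shift here? With B3LYP-D3(BJ)/def2-SVP as the reference, M06-2X/6-311+G(d,p)//B3LYP-D3(BJ)/def2-SVP gives a barrier, counted from the reactant at its lowest located minimum, that is 1.6 kcal/mol higher, in electronic energy in the gas phase.

The closing level carries a barrier that comes to 22.3 kcal/mol in electronic energy above the reactant at its lowest located minimum at ωB97M-V/def2-TZVP//B3LYP-D3(BJ)/def2-SVP in the gas phase. For the step as a whole it has a -2.7 kcal/mol reaction energy in electronic energy between the reactant and the product, each at its lowest located minimum at ωB97M-V/def2-TZVP//B3LYP-D3(BJ)/def2-SVP in the gas phase. And the distance from the geometry's own level? With B3LYP-D3(BJ)/def2-SVP as the reference, ωB97M-V/def2-TZVP//B3LYP-D3(BJ)/def2-SVP gives a barrier, counted from the reactant at its lowest located minimum, that is 3.3 kcal/mol higher, in electronic energy in the gas phase.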